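Take your seat and look at the two partners as drawn. On one side stands `[OH-:7]`: O7 carries one hydrogen and a formal negative charge, and nothing else. On the other side stands `CC(C)[CH2:9][S+:5](C)C`. Its sulfur atom, S5, carries a formal positive charge and three carbon groups: two methyl groups and the methylene carbon C9. C9 in turn has two hydrogens and is joined to a carbon that bears two methyl groups, so the reacting carbon stands one atom away from a branch point. That chain holds four carbons in all, counting C9.

Now the whole step: `[OH-:7].CC(C)[CH2:9][S+:5](C)C>>CC(C)[CH2:9][OH:7].C[S:5]C`. Compare the two sides atom by atom. On the right, O7 stands on C9 with its hydrogen still in place, and the branched carbon chain is unchanged. S5 has kept its two methyl groups and has parted from C9. Its formal charge is gone, and so is the formal charge on O7, which leaves two neutral molecules. So one bond must form and one must break: O7-C9 forms, and C9-S5 breaks. What kind of step is this? As drawn, from left to right, this step is a bimolecular nucleophilic substitution at an onium salt by an anion.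

Everything from here on comes from the calculation, so you need its terms. Unless something else is named, barriers are counted from the complex of the two partners and given in electronic energy, in a conductor-like polarizable continuum model of acetonitrile, at B3LYP-D3(BJ)/ma-def2-SVP (with p functions on hydrogen); the geometries were optimised in that medium too. Charges are IAO charges and bond orders are Wiberg bond orders in the IAO basis.

Look now at the two bonds on C9, O7-C9 and C9-S5. Once 26% of the stretch of the path in which the bonds change lies behind, the electronic energy at B3LYP-D3(BJ)/ma-def2-SVP (with p functions on hydrogen) in a conductor-like polarizable continuum model of acetonitrile has come to 16.0 kcal/mol above the complex of the two partners; O7-C9 measures 2.37 Å (bond order 0.19), C9-S5 measures 2.17 Å (0.66). Where does the transition state lie? The transition state is reached at 38% of the stretch of the path in which the bonds change. Look at C9 at that place. Once 38% of the stretch of the path in which the bonds change lies behind, the electronic energy at B3LYP-D3(BJ)/ma-def2-SVP (with p functions on hydrogen) in a conductor-like polarizable continuum model of acetonitrile has come to 17.2 kcal/mol above the complex of the two partners; O7-C9 measures 2.25 Å (bond order 0.30), C9-S5 measures 2.28 Å (0.53). How high is that barrier? The calculation finds a 17.2 kcal/mol barrier in electronic energy above the complex of the two partners at B3LYP-D3(BJ)/ma-def2-SVP (with p functions on hydrogen) in a conductor-like polarizable continuum model of acetonitrile. Beside it stands a 20.1 kcal/mol barrier in electronic energy above the complex of the two partners at ωB97M-V/def2-TZVP//B3LYP-D3(BJ)/ma-def2-SVP (with p functions on hydrogen) in a conductor-like polarizable continuum model of acetonitrile. Taken over both bonds, how far has the change gone at the transition state? At the transition state the two forming and breaking bonds stand, on average, at 37% of their change in bond order; under 40% counts as early and over 60% as late, so it is early; the per cent of the stretch measures something else, the place on the way.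

Turn once more to O7-C9 and C9-S5. Once 49% of the stretch of the path in which the bonds change lies behind, the electronic energy at B3LYP-D3(BJ)/ma-def2-SVP (with p functions on hydrogen) in a conductor-like polarizable continuum model of acetonitrile has come to 15.8 kcal/mol above the complex of the two partners; O7-C9 measures 2.12 Å (bond order 0.44), C9-S5 measures 2.39 Å (0.38). The path goes on beyond the point at 49% of that stretch: the energy there is still 49.7 kcal/mol above the minimum at the product end of the path. For the step as a whole, you get a reaction energy that comes to -33.9 kcal/mol in electronic energy between the minima at the two ends of the path at B3LYP-D3(BJ)/ma-def2-SVP (with p functions on hydrogen) in a conductor-like polarizable continuum model of acetonitrile.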